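`[CH:3]#[N+:2][NH-:7].C[C:4](C)=[CH2:9]>>C[C:4]1(C)[CH:3]=[N:2][NH:7][CH2:9]1`

`[CH:3]#[N+:2][NH-:7].CC(=O)[C:4](C)=[CH2:9]>>CC(=O)[C@@:4]1(C)[CH:3]=[N:2][NH:7][CH2:9]1`

The two reactions drawn here belong to one class: read from left to right, each is a 1,3-dipolar cycloaddition of a nitrile imine to an alkene.

Same in the methyl member and the acetyl member: the nitrile imine, a three-atom chain of C3, N2 and N7, with C3 triple-bonded to N2, a formal plus on N2 and a formal minus on N7. Each alkene has a double bond C4-C9, with C9 as its methylene end. In both members two bonds form, C3-C4 and N7-C9, closing a ring. Nothing breaks outright as drawn: C4-C9 drops to a single bond and C3-N2 drops to a double bond. The one change sits on C4, an atom that gains a bond. Besides a methyl group, C4 carries a second methyl group in the methyl member and an acetyl group, bound through its carbonyl carbon, in the acetyl member. The products are neutral five-membered rings of C3, N2, N7, C9 and C4, with C3 double-bonded to N2 and a hydrogen on N7. C4 keeps its substituents, so the methyl member's product has two methyl groups there, the acetyl member's a methyl and an acetyl group.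

Every barrier below is an electronic energy in the gas phase; the two barriers have one kind of zero: the separated molecules; both levels are asked on one set of geometries, optimised at B3LYP-D3(BJ)/def2-SVP; at 1.0 kcal/mol or less a gap counts as too close to call.

The barriers at B3LYP-D3(BJ)/def2-SVP are 8.5 kcal/mol for the methyl member and 2.7 kcal/mol for the acetyl member; the gap is 5.8 kcal/mol, and the lower barrier is the acetyl member's.

The methyl member's barrier stands at 11.8 kcal/mol and the acetyl member's at 5.9 kcal/mol at ωB97M-V/def2-TZVP: the acetyl member has the lower one, by 5.9 kcal/mol.

The methyl member's barrier moves by +3.3 kcal/mol from B3LYP-D3(BJ)/def2-SVP to ωB97M-V/def2-TZVP, the acetyl member's by +3.2 kcal/mol; taken as the acetyl member's barrier less the methyl member's, the gap is -5.8 kcal/mol at B3LYP-D3(BJ)/def2-SVP and -5.9 kcal/mol at ωB97M-V/def2-TZVP, a move of 0.1 kcal/mol.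

With 52 pairs of 65 reactions of this class counted, barriers move by 3.6 kcal/mol in the median, gaps by 0.2 kcal/mol, each taken without its sign; in eight of ten pairs the gap moves by 0.4 kcal/mol at most; the order that is called at B3LYP-D3(BJ)/def2-SVP, in 33 pairs, stands at ωB97M-V/def2-TZVP in 32, is turned round in none and is too close to call in 1; the count holds this pair too.

Where a further pair of the class comes in, take the gap at B3LYP-D3(BJ)/def2-SVP as the estimate of the gap at ωB97M-V/def2-TZVP, usually to within 0.4 kcal/mol; against a gap's 0.2 kcal/mol, a barrier's own median move is 3.6 kcal/mol: twice as much or more; these numbers are on the change of level alone, not on how true either level is.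

This pair's gap moves by 0.1 kcal/mol, within the 0.4 kcal/mol that eight of ten keep; the order of the two holds, with the acetyl member the lower at B3LYP-D3(BJ)/def2-SVP as at ωB97M-V/def2-TZVP.

How often such an estimate holds was counted on some computed cases of the class; for further cases it may hold less often.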